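The reactant `COC(=O)[C:3]#[C:9][CH2:8][O:2][CH:7]=[CH2:4]` carries a methyl ester group on the alkyne carbon C3. The other alkyne carbon, C9, is joined to the methylene carbon C8, and C8 is bonded to the ether oxygen O2. On the other side of O2 stands a vinyl group made of C7 and the terminal methylene carbon C4. Read from end to end, the chain C4, C7, O2, C8, C9, C3 holds six atoms, with a carbon-carbon double bond at one end and the triple bond at the other. The product `COC(=O)[C:3]([CH2:4][CH:7]=[O:2])=[C:9]=[CH2:8]` shows what becomes of this chain. C4-C3 forms, and O2-C8 breaks. C7-O2 rises to a double bond, so that the vinyl ether ends as an aldehyde. C4-C7 drops to a single bond. C8-C9 rises to a double bond and C9-C3 drops to a double bond, so that C3, C9 and C8 make up an allene whose inner end still bears the ester group. In the transition state the reacting atoms form a ring of six atoms.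

Three questions are open. How high is the barrier? Where on the path does the transition state lie? Do the new carbon-carbon bond and the carbon-oxygen bond change together, or one after the other?

Two conventions are needed for the walk along the path. For the energies, barriers are counted from the minimum at the reactant end of the path; unless something else is named they are given in electronic energy, in the gas phase, at B3LYP-D3(BJ)/def2-SVP. For the bonds, the bond orders are of Wiberg's kind, in the IAO basis and the charges are IAO charges.

The place to look at the reactant end is the gap between the two chain ends and the ether bond at C8: at 1% of the stretch of the path in which the bonds change the electronic energy at B3LYP-D3(BJ)/def2-SVP in the gas phase is 17.1 kcal/mol above the minimum at the reactant end of the path, with C4-C3 at 2.57 Å (bond order 0.06), O2-C8 at 1.44 Å (0.91).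

The next thing to look at is the top of the profile. In the calculation the transition state comes at 37% of the stretch of the path in which the bonds change, and by the same measure judged by how far the bond changes have come, the transition state is early. The climb comes out as a barrier of 25.5 kcal/mol in electronic energy above the minimum at the reactant end of the path at B3LYP-D3(BJ)/def2-SVP in the gas phase. A single-point energy on the same geometry gives a barrier of 29.3 kcal/mol in electronic energy above the minimum at the reactant end of the path at ωB97M-V/def2-TZVP//B3LYP-D3(BJ)/def2-SVP in the gas phase.

What remains is the sequence of the two bonds that are made and lost. The computed bond orders show that along the path O2-C8 lags behind C4-C3.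

At the product end the same two distances are the ones to read again, now with the aldehyde and the allene in place of the vinyl ether and the alkyne: at 96% of the stretch of the path in which the bonds change the electronic energy at B3LYP-D3(BJ)/def2-SVP in the gas phase is 6.9 kcal/mol below the minimum at the reactant end of the path, with C4-C3 at 1.55 Å (bond order 0.93), O2-C8 at 2.31 Å (0.06).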